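The reactant `[H]/N=[CH:6]\[N:7](O)[C:4](=O)[CH3:9]` carries all four reacting atoms in one chain. N7 is the centre of it: it bears a hydroxyl group, the acetyl carbon C4 and the imine carbon C6. C4 holds a carbonyl oxygen and the methyl carbon C9. C6 holds one hydrogen and is doubly bonded to a nitrogen that bears a hydrogen of its own. The products are `[H]/N=[CH:6]\[CH3:9]` and `O=[C:4]=[N:7]O`. Setting the two sides next to each other gives the list of changes. C9-C4 breaks, C9-C6 forms, and N7-C6 breaks. In the product N7 and C4 are drawn with a double bond, so N7-C4 gains double-bond character. The methyl group is thus bonded to the acetyl carbon on one side and to the imine carbon on the other, and the molecule splits in two. The atoms C4, C9, C6 and N7 make up a ring of four at the saddle point.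

From the structures alone one would expect a demanding step. The forecaster reasoned that an alkyl group is a poor migrating group, since its carbon would have to bridge two centres with a single directional orbital. The forecaster judged that the imine nitrogen on C6 would give little help, and that the hydroxyl group on N7 should add only slight stabilisation to the lone pair developing there. A barrier above that of ordinary pericyclic steps was therefore expected. On the geometry, the forecaster thought that the formation of the cumulated fragment would be the driving force, so that N7 should have partly released C6 while the methyl group would have little bonding to it. The forecaster pictured the methyl group as a weakly held bridge between C4 and C6, with both C9-C6 and N7-C6 expected to be stretched.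

What does the four-membered ring look like at the saddle point? The calculation gives lengths of 1.85 Å for C9-C6 and 2.26 Å for C9-C4 and 1.54 Å for N7-C6 at the transition state. On the forming bond: the forecast of 2.25 Å for C9-C6 came out 0.40 Å too long. On the breaking bond to nitrogen: the forecast of 1.95 Å for N7-C6 came out 0.41 Å too long.

Lengths of different kinds of bond are awkward to set against each other, and bond orders serve here; the bond orders are of Wiberg's kind, in the IAO basis and the charges are IAO charges, at B3LYP-D3(BJ)/def2-SVP on the data set's geometries. The calculation assigns the methyl carbon a bond order of 0.20 for C9-C4 at the transition state and a bond order of 0.59 for C9-C6. Around nitrogen it finds a bond order of 0.74 for N7-C6 and a bond order of 1.50 for N7-C4. How far has each bond come between its reactant and product values? For the two bonds to the methyl carbon, C9-C4 has made 80% of its change in bond order at the transition state, and C9-C6 has made 57% of its change in bond order. For the bond that splits the molecule, N7-C6 has made 33% of its change in bond order. On the two bonds at C6: the blind forecast that N7-C6 would be further along than C9-C6 at the transition state does not hold: at the transition state, N7-C6 is less advanced than C9-C6. For the ring as a whole, the three forming and breaking bonds have made 57% of their change in bond order on average at the transition state, and this is a central transition state. The spread among the bonds is expressed by a synchronicity of 0.79 at the transition state.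

Where does the charge sit on the bridging methyl group and its neighbours? The calculation puts -0.53 e on C9 at the transition state and 0.53 e on C4.

The energies come next, and a convention is needed: unless something else is named, an energy here is an electronic energy at B3LYP-D3/TZVP in the gas phase, and a barrier is counted from the reactant as the data set optimised it on its own. The RGD1 data set gives the energies, at B3LYP-D3/TZVP; ours, on the set's geometries, are the bond orders and charges, at B3LYP-D3(BJ)/def2-SVP; the set assigned the saddle point to this reaction with a trained classifier, and it reports no path followed from it at a DFT level. For the forward direction the calculation gives a 99.6 kcal/mol barrier in electronic energy at B3LYP-D3/TZVP in the gas phase (above the reactant as the data set optimised it on its own). On this height: the blind forecast of 60.0 kcal/mol for the barrier in electronic energy at B3LYP-D3/TZVP in the gas phase (above the reactant as the data set optimised it on its own) came out 39.6 kcal/mol too low. The comparison of the two sides comes out as a reaction energy of 30.9 kcal/mol in electronic energy at B3LYP-D3/TZVP in the gas phase (between the molecules of the two sides, each as the data set optimised it on its own). For the back reaction, in which the two products recombine, the calculation gives a 68.7 kcal/mol reverse barrier in electronic energy at B3LYP-D3/TZVP in the gas phase (above the separate products, each as the data set optimised it on its own).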